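The case starts from two partners that each bear one group at a reacting carbon. In the diene `O=[N+]([O-])/[CH:4]=[CH:3]/[CH:1]=[CH2:5]` the nitro group sits on the terminus C4, and the other terminus, C5, is a bare methylene end. In the alkyne `N#C[C:9]#[CH:2]` the cyano group sits on C9, and C2 carries only hydrogen. Two pairings are open to these partners. The path named meta, `O=[N+]([O-])/[CH:4]=[CH:3]/[CH:1]=[CH2:5].N#C[C:9]#[CH:2]>>N#C[C:9]1=[CH:2][C@H:4]([N+](=O)[O-])[CH:3]=[CH:1][CH2:5]1`, forms C5-C9 and C4-C2. The path named ortho, `O=[N+]([O-])/[CH:4]=[CH:3]/[CH:1]=[CH2:5].N#C[C:9]#[CH:2]>>N#C[C:9]1=[CH:2][CH2:5][CH:1]=[CH:3][C@H:4]1[N+](=O)[O-]`, forms C5-C2 and C4-C9. In its product the nitro-bearing carbon and the cyano-bearing carbon are neighbours. Either way a six-membered ring closes, C1-C3 rises to a double bond, C5-C1 and C3-C4 drop to single bonds, and C2-C9 drops from a triple to a double bond.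

From the structures alone, one would expect the choice between the pairings to rest on the polarity of each partner. The forecaster mistakenly reasoned that the nitro group would make C4 the electrophilic end of the diene and leave C5 the end with more electron density available, when in fact that group makes the far terminus, C5, the electrophilic end. It thought that the cyano group would polarize the triple bond and make C2 the electrophilic terminus. From its mistaken picture of the diene, the forecaster argued that the ortho path would pair C5 with that electrophilic C2, whereas the meta path would join C4 to C2 and bring two electrophilic ends together. The nitro and cyano groups side by side on the ortho path should offset some of that supposed advantage. The forecaster expected that the supposed electronic match would outweigh this and that the ortho barrier would lie below the meta barrier; it also guessed a size for the gap.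

What follows is electronic energy at ωB97M-V/def2-TZVP on geometries from B3LYP-D3(BJ)/def2-SVP in the gas phase, with each barrier counted from the separated molecules, wherever nothing else is named. On the order of the two barriers, the blind forecast that the ortho path would have the lower barrier does not hold: the barrier in electronic energy above the separated molecules at ωB97M-V/def2-TZVP//B3LYP-D3(BJ)/def2-SVP in the gas phase on the meta path, 20.4 kcal/mol, is lower than that on the ortho path, 22.7 kcal/mol. The blind forecast of 1.5 kcal/mol for the gap by which the ortho path would lie below the other, both barriers taken in electronic energy above the separated molecules at ωB97M-V/def2-TZVP//B3LYP-D3(BJ)/def2-SVP in the gas phase, came out 3.8 kcal/mol too large.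

With those two barriers in place, the geometry of each saddle point can be read. The reacting atoms form a ring of six atoms at each of them. By bond order is meant the Wiberg bond order in the IAO basis, at B3LYP-D3(BJ)/def2-SVP. Along the meta path the calculation finds lengths of 2.39 Å for C5-C9 and 2.17 Å for C4-C2 at the meta transition state. The ortho saddle point shows lengths of 2.07 Å for C5-C2 and 2.61 Å for C4-C9 at the ortho transition state, and C5-C2 is further along than C4-C9 at the ortho transition state.

Set side by side, the barrier in electronic energy above the separated molecules at ωB97M-V/def2-TZVP//B3LYP-D3(BJ)/def2-SVP in the gas phase of the ortho path lies 2.3 kcal/mol above that of the meta path. The meta path is favoured over the ortho path, of the paths computed.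

Next comes the question of how far each saddle point has travelled. The transition state is early in both paths, and the mean share of their change in bond order that the two forming bonds have made at the meta transition state, 29%, and that at the ortho transition state, 28%, are about the same. How evenly the two forming bonds share that change is a separate question. The synchronicity at the meta transition state, 0.84, is larger than that at the ortho transition state, 0.62. For the two ring products, the reaction energy in electronic energy between the separate, relaxed molecules of the two sides at ωB97M-V/def2-TZVP//B3LYP-D3(BJ)/def2-SVP in the gas phase on the meta path, -65.5 kcal/mol, and that on the ortho path, -65.2 kcal/mol, are about the same. One further pair of barriers belongs beside the first. The barrier in electronic energy above the separated molecules at B3LYP-D3(BJ)/def2-SVP in the gas phase on the meta path, 15.0 kcal/mol, and that on the ortho path, 15.6 kcal/mol, are about the same.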